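Which bonds have to be made and broken in this step? Read them off the labels: `C=C[C:2]1([NH:4]C)[CH2:5][CH:3]1N>>C=C[C:2](=[CH2:5])[CH:3](N)[NH:4]C`. The steps of one class all share one pattern of changing bonds between the same elements; in this step a carbon-nitrogen bond forms, a carbon-carbon bond breaks, a carbon-nitrogen bond breaks and a carbon-carbon single bond becomes a double bond; the members are steps that start from one molecule, taken from two public data sets and computed anew. The sorting looks at the changing bonds and at which of them share an atom, at nothing beyond in the molecule; the members hold up to 10 non-hydrogen atoms.

You can name them straight away: C3-N4 forms, C3-C5 breaks, N4-C2 breaks, and C2-C5 rises to a double bond. What do you start from? A cyclopropane, whose three ring atoms are C2, C3 and C5. C2 carries a vinyl group and a methylamino group; the nitrogen of that group is N4, and it holds one hydrogen and a methyl group. C3 carries a primary amino group and one hydrogen. C5 is the ring's methylene carbon, bonded to C2 and to C3. Do you see any charge? None: every atom is neutral as drawn. What is new in the product? It is an open chain, a diene: C5 is now a methylene end double-bonded to C2, beside the vinyl group, and C3 bears both nitrogens, N4 and the primary amino group, along with its one hydrogen. And at the saddle point? There the reacting atoms C2, N4, C3 and C5 form a ring of four atoms.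

Barriers from the minimum at the reactant end of the path, in electronic energy, in the gas phase, on geometries optimised at B3LYP-D3(BJ)/def2-SVP. At B3LYP/def2-SVP this step's barrier is 64.3 kcal/mol, at B3LYP-D3(BJ)/def2-SVP 63.8 kcal/mol: a move by -0.5 kcal/mol. Over 419 steps of the class, computed alike, that change has a median of -0.5 kcal/mol; its middle eight tenths run from -1.5 kcal/mol to +0.1 kcal/mol: this step lies inside that span. The class's median move is small, -0.5 kcal/mol, so it is the allowance that counts; for a next step computed alike expect the barrier at B3LYP-D3(BJ)/def2-SVP within 1.0 kcal/mol of its barrier at B3LYP/def2-SVP plus the class's median: in the class itself that held for eight of ten or more of the steps. For this step the sum of 64.3 kcal/mol and the median is 63.8 kcal/mol; the barrier at B3LYP-D3(BJ)/def2-SVP is 63.8 kcal/mol, 0.0 kcal/mol away, within the allowance; without the median the distance is 0.5 kcal/mol. This step is one of the 419 steps counted.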